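`COC[C:5]1=[CH:2][C@@H:1](C)[O:3]1>>COC[C:5](/[CH:2]=[CH:1]/C)=[O:3]`

`C[Si](C)(C)C[C:5]1=[CH:2][C@H:1](C)[O:3]1>>C[Si](C)(C)C[C:5](/[CH:2]=[CH:1]/C)=[O:3]`

One class holds both reactions shown: taken from left to right as drawn, either one is a four-electron ring opening of a 2H-oxete.

The single change between the two structures is the group on C5: a methoxymethyl group in the methoxymethyl member, a (trimethylsilyl)methyl group in the (trimethylsilyl)methyl member. On the left-hand side of each reaction stands a four-membered ring of three carbons and one oxygen. Its ring atoms are C1, C2, C5 and O3; C5 and C2 share a double bond, O3 bridges C5 and C1, and C1 carries a methyl group. On the right-hand side stands an open chain, a ketone with a carbon-carbon double bond next to the carbonyl group. In both members the O3-C1 bond is gone, so the ring is open. The O3-C5 bond rises to a double bond, the carbonyl group of the ketone. The C2-C1 bond rises to a double bond, with the methyl group on C1 and C5 trans across it. The C5-C2 bond drops to a single bond. The changed group stands directly on C5 on both sides, its methylene carbon between C5 and the methoxy oxygen or the silicon. C5 is an atom whose bonds change, and on the left-hand side it is next to O3, one end of the bond that breaks.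

What is compared throughout is the reaction energy at B3LYP-D3(BJ)/def2-SVP in the gas phase; for both members the reaction energy is taken between the reactant and the product, each at its lowest located minimum, right-hand side less left-hand side; which member has the lower, that is the more negative, reaction energy is said only for differences above 1.0 kcal/mol; reactants and products keep the structures optimised at B3LYP-D3(BJ)/def2-SVP, where their harmonic frequencies are computed as well; in the free energies the temperature is 298.15 K and each molecule is an ideal gas at 1 atm. The methoxymethyl member has a reaction energy of -29.3 kcal/mol in electronic energy, the (trimethylsilyl)methyl member one of -28.2 kcal/mol; the methoxymethyl member's reaction energy is the lower of the two, by 1.1 kcal/mol. In free energy, -30.6 kcal/mol is computed as the reaction energy of the methoxymethyl member, -29.3 kcal/mol as that of the (trimethylsilyl)methyl member, so that the methoxymethyl member lies 1.3 kcal/mol lower. Run the (trimethylsilyl)methyl member's reaction forwards and the methoxymethyl member's backwards, on paper: the energy of that exchange is the (trimethylsilyl)methyl member's reaction energy less the methoxymethyl member's. From electronic energy to free energy, -1.3 kcal/mol is the shift of the methoxymethyl member's reaction energy and -1.1 kcal/mol that of the (trimethylsilyl)methyl member's; the difference was +1.1 kcal/mol and becomes +1.3 kcal/mol: a change of 0.2 kcal/mol. For this class the count runs over 368 pairs, which draw on 264 reactions: one reaction energy shifts by 1.4 kcal/mol and a pair's difference by 0.4 kcal/mol (median sizes); in eight pairs out of ten the difference changes by 0.7 kcal/mol at most; a lower member is named in electronic energy in 303 pairs; in free energy that member stays lower in 290, gives way in none, and the call is too close in 13; that count includes this pair. For a pair of the class that was not counted, the difference in electronic energy is kept as the estimate in free energy, with 0.7 kcal/mol either way covering eight cases out of ten; the ranking is kept in 290 of 303 ranked pairs; one reaction energy alone shifts by 1.4 kcal/mol in the median, at least double the 0.4 kcal/mol of a difference; whether the harmonic treatment is right in itself, these counts do not say. In this pair the difference changes by 0.2 kcal/mol, within the rule's 0.7 kcal/mol; the ranking is the same both times: the methoxymethyl member lies lower in electronic energy and in free energy.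

How often such an estimate holds was counted on some computed cases of the class; for further cases it may hold less often.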